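`Fc1cccc([C:7]2=[C:2](C(F)(F)F)[C@@H:4]3CC[C@H:5]2[C:3]3=[O:9])c1>>[O+:9]#[C-:3].Fc1cccc([C:7]2=[CH:5]CC[CH:4]=[C:2]2C(F)(F)F)c1`

`FC(F)(F)[C:2]1=[C:7](c2ccco2)[C@H:5]2CC[C@@H:4]1[C:3]2=[O:9]>>[O+:9]#[C-:3].FC(F)(F)[C:2]1=[CH:4]CC[CH:5]=[C:7]1c1ccco1`

The pair shown is made of two reactions of a single class: from left to right as drawn, a cheletropic loss of carbon monoxide from a cyclic ketone to a diene each time.

Both reactions start from one bicyclic framework of seven carbon atoms. The ketone carbon C3, double-bonded to O9, forms a one-atom bridge between the ring-junction carbons C4 and C5. These two carbons are also linked by a chain of two methylene groups and by the two-atom unit C2 and C7, which are joined by a double bond. C2 carries a trifluoromethyl group.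

The left-hand side of each reaction is this single ketone. The right-hand side holds two molecules: carbon monoxide, made up of C3 and O9, and a six-membered carbon ring with two double bonds.

In both members, C5-C3 and C4-C3 break. C5-C7 rises to a double bond, C2-C4 rises to a double bond, and C7-C2 drops to a single bond. C3-O9 is drawn as a triple bond on the right-hand side. The diene of the product runs through C5, C7, C2 and C4.

The one group that is changed sits on C7: a 3-fluorophenyl ring in the 3-fluorophenyl member, a 2-furyl ring in the 2-furyl member. On the left-hand side, C7 is an alkene carbon bonded to C5, and C5 is bonded to C3. On the right-hand side, the group is on C7 as an inner carbon of the diene, with its double bond to C5 and its single bond to C2. The group therefore stands directly on an atom whose bonds change, and next to C5, which gives up its bond to C3.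

Either member's reaction energy is a difference between the separate, relaxed molecules of the two sides: right-hand side less left-hand side; the structures of reactants and products were optimised once, at B3LYP-D3(BJ)/def2-SVP, and both levels use them; which member has the lower, that is the more negative, reaction energy is said only for differences above 1.0 kcal/mol; neither the kind of energy nor the medium changes: each number is an electronic reaction energy in the gas phase.

The 3-fluorophenyl member's reaction energy at B3LYP/def2-SVP amounts to 8.4 kcal/mol, the 2-furyl member's to 9.6 kcal/mol: a difference of 1.2 kcal/mol, and the 3-fluorophenyl member lies lower.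

The 3-fluorophenyl member has a reaction energy of 12.6 kcal/mol at B3LYP-D3(BJ)/def2-SVP, the 2-furyl member one of 13.6 kcal/mol; with a difference of 1.0 kcal/mol no lower member is named.

The difference, the 2-furyl member's reaction energy less the 3-fluorophenyl member's, is itself a reaction energy: that of a formal exchange, the 2-furyl member's reaction run forwards and the 3-fluorophenyl member's run backwards.

The step from B3LYP/def2-SVP to B3LYP-D3(BJ)/def2-SVP changes the reaction energy of the 3-fluorophenyl member by +4.2 kcal/mol and that of the 2-furyl member by +4.0 kcal/mol; the difference was +1.2 kcal/mol and becomes +1.0 kcal/mol: a change of 0.2 kcal/mol.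

For 320 pairs from 264 reactions of the class, one reaction energy shifts by 3.9 kcal/mol and a pair's difference by 0.2 kcal/mol (median sizes); in eight pairs out of ten the difference changes by 0.4 kcal/mol at most; a lower member can be named at B3LYP/def2-SVP in 192 pairs: at B3LYP-D3(BJ)/def2-SVP the same member is lower in 178, the other in none, and the call is too close in 14; this pair was itself counted.

In the case of one more pair from this class, the difference at B3LYP-D3(BJ)/def2-SVP can be put equal to the one at B3LYP/def2-SVP, a rule that is off by 0.4 kcal/mol or less eight times out of ten; of the 192 ranked pairs the ranking survives in 178; one reaction energy alone shifts by 3.9 kcal/mol in the median, at least double the 0.2 kcal/mol of a difference; the counts compare one setting with the other and give no verdict on either level.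

This pair: a change of 0.2 kcal/mol in the difference, within the 0.4 kcal/mol that covers eight pairs in ten; and a ranking is possible at B3LYP/def2-SVP (the 3-fluorophenyl member lower) but not at B3LYP-D3(BJ)/def2-SVP.

How often such an estimate holds was counted on some computed cases of the class; for further cases it may hold less often.

With the geometries unchanged, a better level, ωB97M-V/def2-TZVP, gives reaction energies of +8.1 kcal/mol for the 3-fluorophenyl member and +9.6 kcal/mol for the 2-furyl member.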